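`COCC[S:7]C.C=CC[CH2:9][Br:3]`

What sits on the reacting atoms? S7 carries a methyl group and a methoxyethyl chain. Two carbons stand between S7 and the ether oxygen. C9 is a methylene carbon that bears Br3 and a chain of three carbons ending in a double bond. I write the step down: `COCC[S:7]C.C=CC[CH2:9][Br:3]>>C=CC[CH2:9][S@@+:7](C)CCOC.[Br-:3]`. S7-C9 forms. C9-Br3 breaks. Both changing bonds meet at C9, so C9 is the atom to watch. On the right, S7 bears a positive charge and Br3 stands alone as an anion. As drawn, from left to right, this step is a bimolecular alkylation of a sulfide by an alkyl halide to a sulfonium salt.

What would one make of this from the drawing alone? The forecaster reasoned that sulfur should be a soft, polarizable nucleophile and that bromide should be a good leaving group. The forecaster judged the double bond to be too remote for conjugation with C9. It reasoned that the ether oxygen should weaken the sulfur only marginally. The forecaster concluded that these traits should fix the height of the barrier above the complex. The forecaster expected the two bonds to change in concert, with neither clearly in front. It expected the transition state to be central. The forecaster pictured a single transition state with no intermediate, in one smooth stage.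

I note those expectations and turn to the calculation. The level is B3LYP-D3(BJ)/ma-def2-SVP (with p functions on hydrogen) in a conductor-like polarizable continuum model of acetonitrile and the energies are given in electronic energy, unless something else is named; a barrier is counted from the complex of the two partners; the geometries were optimised in that medium too. The bond orders are of Wiberg's kind, in the IAO basis.

I watch the two bonds at C9. At 23% of the stretch of the path in which the bonds change the electronic energy at B3LYP-D3(BJ)/ma-def2-SVP (with p functions on hydrogen) in a conductor-like polarizable continuum model of acetonitrile is 11.7 kcal/mol above the complex of the two partners, with S7-C9 at 2.80 Å (bond order 0.13), C9-Br3 at 2.32 Å (0.72).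

Where does the transition state lie? The transition state comes at 49% of the stretch of the path in which the bonds change. The blind forecast that the transition state would be central holds: judged by how far the bond changes have come, the transition state is central.

How high does it stand? The saddle point comes out with a 15.7 kcal/mol barrier in electronic energy above the complex of the two partners at B3LYP-D3(BJ)/ma-def2-SVP (with p functions on hydrogen) in a conductor-like polarizable continuum model of acetonitrile. Next to that stands a 21.4 kcal/mol barrier in electronic energy above the complex of the two partners at ωB97M-V/def2-TZVP//B3LYP-D3(BJ)/ma-def2-SVP (with p functions on hydrogen) in a conductor-like polarizable continuum model of acetonitrile. As to the height, the blind forecast of 21.0 kcal/mol for the barrier in electronic energy above the complex of the two partners at B3LYP-D3(BJ)/ma-def2-SVP (with p functions on hydrogen) in a conductor-like polarizable continuum model of acetonitrile was 5.3 kcal/mol too high.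

I take the bonds one at a time now. Bond by bond, S7-C9 reaches half of its change at 57% of the stretch of the path in which the bonds change, and C9-Br3 reaches half of its change at 44% of that stretch. On the sequence, the blind forecast that the two bonds would change together along the path has the numbers leaning against it: they put the breaking of C9-Br3 ahead, though not by enough on every measure for a firm call.

What shape does the path take? The forecast that the path would run in one stage holds: the path runs in one stage.

I return to S7-C9 and C9-Br3 for one more look. At 98% of the stretch of the path in which the bonds change the electronic energy at B3LYP-D3(BJ)/ma-def2-SVP (with p functions on hydrogen) in a conductor-like polarizable continuum model of acetonitrile is 1.2 kcal/mol above the complex of the two partners, with S7-C9 at 1.99 Å (bond order 0.87), C9-Br3 at 3.02 Å (0.05). At 98% of that stretch the path is not yet at its end: the energy there lies 9.7 kcal/mol above the minimum at the product end of the path. The calculation gives a reaction energy in electronic energy between the minima at the two ends of the path at B3LYP-D3(BJ)/ma-def2-SVP (with p functions on hydrogen) in a conductor-like polarizable continuum model of acetonitrile that comes to -8.5 kcal/mol.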